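`C[C:4]#[N+:6][O-:7].COC[C:9]#[N:5]`

The question is how high the barrier of this step stands, and how the quoted number changes from one level of theory to another.

The ring in which the bonds change holds five atoms, C4, N6 and O7 of one molecule and C9 and N5 of the other, in the reaction `C[C:4]#[N+:6][O-:7].COC[C:9]#[N:5]>>COC[c:9]1[o:7][n:6][c:4](C)[n:5]1`. The step drawn here, read from left to right, is a 1,3-dipolar cycloaddition of a nitrile oxide to a nitrile. On the left, `C[C:4]#[N+:6][O-:7]` carries a positive formal charge on N6 and a negative one on O7, with N6 joined to C4 by a triple bond and to O7 by a single bond. Its partner `COC[C:9]#[N:5]` has a triple bond between C9 and N5. A methyl group stands on C4, and a methoxymethyl group stands on C9. Two bonds must form: C4-N5 closes one side of the ring and O7-C9 closes the other. On the right, O7 is bonded to N6 and C9, and N5 is bonded to C9 and C4.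

Two things are open. How high does the saddle point of this step stand above the two molecules? And what becomes of that figure when the same geometries are taken to other levels?

For the energies that now enter, the level is ωB97M-V/def2-TZVP//B3LYP-D3(BJ)/def2-SVP in the gas phase and the energies are given in electronic energy, unless something else is named; a barrier is counted from the separated molecules. The calculation gives this step an 11.2 kcal/mol barrier in electronic energy above the separated molecules at ωB97M-V/def2-TZVP//B3LYP-D3(BJ)/def2-SVP in the gas phase.

Five levels can be set side by side on these geometries. The barrier in electronic energy above the separated molecules in the gas phase, always with the saddle point and the minima on both sides as optimised at B3LYP-D3(BJ)/def2-SVP, comes to 8.5 kcal/mol at B3LYP-D3(BJ)/def2-SVP, 10.7 kcal/mol at B3LYP-D3(BJ)/def2-TZVP, 11.5 kcal/mol at M06-2X/6-31G(d), 14.3 kcal/mol at M06-2X/def2-TZVP and 11.2 kcal/mol at ωB97M-V/def2-TZVP.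

Three of these levels can also be held against the one that produced the geometries. In the first comparison, set against B3LYP-D3(BJ)/def2-SVP, B3LYP-D3(BJ)/def2-TZVP//B3LYP-D3(BJ)/def2-SVP raises the barrier, counted from the separated molecules, by 2.2 kcal/mol, both in electronic energy in the gas phase. In the second, set against B3LYP-D3(BJ)/def2-SVP, M06-2X/6-31G(d)//B3LYP-D3(BJ)/def2-SVP raises the barrier, counted from the separated molecules, by 3.0 kcal/mol, both in electronic energy in the gas phase. In the third, set against B3LYP-D3(BJ)/def2-SVP, M06-2X/def2-TZVP//B3LYP-D3(BJ)/def2-SVP raises the barrier, counted from the separated molecules, by 5.8 kcal/mol, both in electronic energy in the gas phase.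

Where does the step lead? The ring closes in the product `COCc1nc(C)no1`. The path has a reaction energy in electronic energy between the minima at the two ends of the path at B3LYP-D3(BJ)/def2-SVP in the gas phase that comes to -45.9 kcal/mol. The same path has a reaction energy in electronic energy between the minima at the two ends of the path at ωB97M-V/def2-TZVP//B3LYP-D3(BJ)/def2-SVP in the gas phase that comes to -51.7 kcal/mol.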